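`O=Cc1cccc[c:4]1-[c:9]1[n:2][o:1][c:3](=O)[o:5]1`

Student: Given the reaction drawn for this aryl ring compound with a formyl group next door, which bonds change, in what sequence, and how high is the climb?

Tutor: Let us start with what the drawing gives you, since that needs no computer at all. The heterocycle in the drawing is a five-membered ring. Going round it you meet C9, N2, O1, C3 and O5. C3 sits between O1 and O5 and carries a carbonyl oxygen outside the ring. C9 sits between N2 and O5, and its third bond goes to C4 of the aryl ring. The ring carbon next to C4 carries the formyl group. So the reacting atoms have a formyl neighbour on one side and a ring of nitrogen and oxygen atoms on the other.

With the atom labels in place, the reaction is `O=Cc1cccc[c:4]1-[c:9]1[n:2][o:1][c:3](=O)[o:5]1>>O=Cc1cccc[c:4]1[N:2]=[C:9]=[O:5].O=[C:3]=[O:1]`. The step drawn here, read from left to right, is a loss of carbon dioxide from a dioxazolone to an isocyanate (the Lossen type).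

Now compare the two sides atom by atom. On the left, C9 is bonded to C4, N2 and O5; on the right, it is bonded to N2 and O5 alone. On the left, N2 is bonded to C9 and O1; on the right, it is bonded to C4 and C9. O5 is bonded to both C3 and C9 on the left, and to C9 alone on the right. O1 and C3 leave with the carbon dioxide, while N2, C9 and O5 stay with the aryl ring. So C4-N2 is the new bond, and C4-C9, N2-O1 and C3-O5 each break. On the right, C9-O5 rises to a double bond, and O1-C3 rises to a double bond as well. The formyl group looks the same on both sides and stands outside all of this.

What could one say from the structures alone? Let me tell you what a forecaster expected, with no number in hand. The forecaster reasoned that N2-O1 was the weakest link of the ring and would lead. Once that bond stretched, the nitrogen should pull the aryl group over from C9. The aryl shift would then lag, so N2-O1 was expected to change earlier than C4-N2. The forecaster pictured a path in two stages: ring opening at the nitrogen-oxygen bond would come first, and the aryl shift and the loss of carbon dioxide would come behind the saddle point. The forecaster argued that the main motion at the saddle point would be the stretching of one bond and that the rest would run downhill. The transition state should therefore be central. The forecaster judged the height of the barrier by what the thermal breakdown of such a ring should cost.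

Now to the calculation, with one convention to settle: energies are given in electronic energy at B3LYP-D3(BJ)/def2-SVP in the gas phase, unless something else is named, and a barrier is counted from the minimum at the reactant end of the path. For the bonds, by bond order is meant the Wiberg bond order in the IAO basis, by charge the IAO charge.

Our walk along the path needs a landmark, so let us find the saddle point. In the calculation, the transition state lies at 36% of the stretch of the path in which the bonds change. The blind forecast that the transition state would be central holds: judged by how far the bond changes have come, the transition state is central.

At that saddle point there are four bonds to watch, the ones that form or break. At 36% of the stretch of the path in which the bonds change the electronic energy at B3LYP-D3(BJ)/def2-SVP in the gas phase is 38.6 kcal/mol above the minimum at the reactant end of the path, with C4-N2 at 2.16 Å (bond order 0.16), C4-C9 at 1.53 Å (0.85), N2-O1 at 1.91 Å (0.36), C3-O5 at 2.15 Å (0.19). Set those bonds side by side at the same point. At the transition state, C4-N2 is less advanced than N2-O1, and at the transition state, C3-O5 is further along than C4-C9.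

That brings us to your question on the climb. The calculation gives a barrier in electronic energy above the minimum at the reactant end of the path at B3LYP-D3(BJ)/def2-SVP in the gas phase that comes to 38.6 kcal/mol. Next to it stands a barrier in electronic energy above the minimum at the reactant end of the path at ωB97M-V/def2-TZVP//B3LYP-D3(BJ)/def2-SVP in the gas phase that comes to 41.0 kcal/mol. For the height of the saddle point, the blind forecast of 33.0 kcal/mol for the barrier in electronic energy above the minimum at the reactant end of the path at B3LYP-D3(BJ)/def2-SVP in the gas phase lies 5.6 kcal/mol under the calculated value.

Your other question was the sequence, so let each bond mark its own place on the path. C3-O5 reaches half of its change at 18% of the stretch of the path in which the bonds change, and N2-O1 reaches half of its change at 30% of that stretch. So the forecast that N2-O1 would lead, with the loss of carbon dioxide behind the saddle point, does not hold: C3-O5 changes first, and both bonds pass halfway before the saddle point. C4-N2 reaches half of its change at 60% of that stretch, and C4-C9 reaches half of its change at 60% of that stretch. Along the path C3-O5 changes before C4-N2, and along the path N2-O1 changes before C4-C9. Now the bonds at nitrogen: the blind forecast that N2-O1 would change before C4-N2 along the path holds: along the path C4-N2 lags behind N2-O1. As to the shape of the path as a whole, the forecast that the path would run in two stages does not hold: the path runs in one stage.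

Past the saddle point the atom to watch is C4, with its bonds to N2 and C9. At 97% of the stretch of the path in which the bonds change the electronic energy at B3LYP-D3(BJ)/def2-SVP in the gas phase is 19.5 kcal/mol below the minimum at the reactant end of the path, with C4-N2 at 1.45 Å (bond order 0.93), C4-C9 at 2.04 Å (0.09), N2-O1 at 2.73 Å (0.00), C3-O5 at 2.58 Å (0.01). At 97% of that stretch the path is not yet at its end: the energy there lies 31.4 kcal/mol above the minimum at the product end of the path. The step has a reaction energy of -50.9 kcal/mol in electronic energy between the minima at the two ends of the path at B3LYP-D3(BJ)/def2-SVP in the gas phase.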